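Here is `[n:8]1(-[c:7]2[c:5](cc(c[cH:2]2)Cl)Cl)[c:1](-[c:6]2ccc(Cl)cc2)nc([cH:4]1)C(=O)O`, compound P. Begin at its carboxylic acid group, step onto the imidazole ring that carries it, and walk round through the ring nitrogen and C1 until you stand on N8, where the bond N8-C7 leads out to a benzene ring with chlorines on it. Keep your eye on that bond, for it is the axis you will follow. OrbMol v2 (a neural network potential) yielded energies and coordinates. What stands around that axis? Of the four atoms beside the axis of compound P, C4 bears a hydrogen, C1 bears an aryl ring, C2 bears a hydrogen and C5 bears a chlorine. Follow the ring that starts at C6 and you reach a chlorine on its far side. Does that ring stay still while the axis turns? The group joined through C1-C6 of compound P turns as well.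

Next comes `c1[c:14](-[c:11]2[c:17](-[c:12]3[cH:15]c(-c4ccccc4)n[n:10]3C(C)=[O:9])[cH:16]n(-c3ccccc3)n2)ccc(OCc2ccccc2)c1`, compound Q. This time begin at the phenyl group on the end of a pyrazole ring, walk past C15 to C12, and cross the bond C12-C17 into a second pyrazole ring, which has its own phenyl group on a ring nitrogen. Who stands guard here? Of the four atoms beside the axis of compound Q, C11 bears an aryl ring, C16 bears a hydrogen, N10 bears an acyl carbon and C15 bears a hydrogen. The ring that starts at C14 ends in a benzyloxy group on its far side. Does anything else move? A turn about C11-C14 of compound Q comes with the motion.

Last is `[cH:19]1ccc[c:21]([Cl:18])[c:24]1-[c:22]1[cH:23]c(n[n:25]1-[c:20]1ccccc1)-c1c(C(=O)OC)c(no1)[N+]([O-])=O`, compound R. Begin at the methyl ester on an isoxazole ring that also holds a nitro group, cross into the pyrazole ring, and walk past C23 to C22, where the bond C24-C22 leads out to a benzene ring. And the neighbours this time? Of the four atoms beside the axis of compound R, C21 bears a chlorine, C19 bears a hydrogen, N25 bears an aryl ring and C23 bears a hydrogen. N25-C20 of compound R turns as well on the way.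

Each shows a turn around the bond linking two aromatic rings, through the plane. Who meets whom on the way through? In the flat form of compound P C1 lines up with C2, and C4 with C5. Where C1 of compound P passes C2, the nearest approach is C6···H2 at 2.15 Å. How far do the rings travel? At the top of the barrier the angle between the two ring planes of compound P comes to 0°; it is about 70° in the starting form and about 70° in the final form.

Turn now to the second drawing and ask the same things. At the top of the barrier N10 of compound Q faces C16 and C15 faces C11. At the top of the barrier, where N10 of compound Q meets C16, O9···H16 is down to 2.04 Å. In the starting form the twist of one ring against the other of compound Q is about 45°, at the top of the barrier 2°, in the final form about 35°.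

Then take the third drawing in the same way. Going through the plane brings C21 of compound R past C23 and C19 past N25. At the top of the barrier, where C21 of compound R meets C23, Cl18···H23 is down to 2.40 Å. At the top of the barrier the angle between the two ring planes of compound R comes to 0°; it is about 65° in the starting form and about 65° in the final form.

One word about the numbers before you use them. The potential mimics ωB97M-V in def2-TZVPD. How do the barriers rank? The scale is gas-phase electronic energy, from the starting form. Read off a climb of 2.6 kcal/mol to the saddle point for compound Q and a saddle point 8.6 kcal/mol above the start for compound R. Then set beside them a barrier of 14.6 kcal/mol for compound P. A single starting conformer stands behind each barrier. Do start and end differ? End minus start of compound P is 0.0 kcal/mol, too little to call one the lower. From the lowest barrier to the highest the order is compound Q, compound R, compound P. Look next at the end of the second motion. The end of compound Q lies at 0.6 kcal/mol against the start, which counts as level. The molecules differ in more than the groups beside the axis. Look also at the end of the third motion. The end minus the start of compound R is 0.1 kcal/mol, too little to call one the lower. Each molecule has one computed transition state here, and others may exist.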